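The diene `C[C:9]1=[CH:3]C[CH:8]=[CH:6]1` is a five-membered carbon ring whose two double bonds are joined through C9-C6. C9 carries a methyl group, and the diene ends C3 and C8 are both attached to the one saturated methylene carbon of the ring. The partner `[CH2:1]=[CH:4]C#N` is a two-carbon alkene: C4 bears the cyano group, and C1 is an unsubstituted methylene end. With labels the step reads `C[C:9]1=[CH:3]C[CH:8]=[CH:6]1.N#C[CH:4]=[CH2:1]>>C[C:9]1=[CH:6][C@@H:8]2C[C@H:3]1[C@@H:4](C#N)[CH2:1]2`. Two bonds form, C3-C4 and C8-C1. Each of C3-C9, C6-C8 and C4-C1 drops to a single bond, while C9-C6 rises to a double bond. The cyano-bearing carbon thus ends up next to C3, the ring carbon adjacent to the methyl-bearing C9, and the ring methylene becomes the one-carbon bridge of the bicyclic product `CC1=C[C@@H]2C[C@H]1[C@@H](C#N)C2`. At the saddle point the reacting atoms close a ring of six atoms, and the approach is exo. How high does this saddle point stand, and how firmly is that height fixed once the same geometries are evaluated with other methods or placed in a surrounding medium? A convention comes before any answer: what follows is electronic energy at ωB97M-V/def2-TZVP on geometries from B3LYP-D3(BJ)/def2-SVP in the gas phase wherever nothing else is named, with each barrier counted from the separated molecules. For the cycloaddition the calculation then finds a 14.1 kcal/mol barrier in electronic energy above the separated molecules at ωB97M-V/def2-TZVP//B3LYP-D3(BJ)/def2-SVP in the gas phase. This is one of several values that belong to the same structure: on the geometries optimised at B3LYP-D3(BJ)/def2-SVP, the saddle point's and those of the minima on both sides, the barrier in electronic energy above the separated molecules in the gas phase comes to 8.7 kcal/mol at B3LYP-D3(BJ)/def2-SVP, 7.9 kcal/mol at B3LYP-D3(BJ)/6-31G(d), 13.4 kcal/mol at M06-2X/def2-TZVP, 14.0 kcal/mol at ωB97X-D/6-311+G(d,p) and 14.1 kcal/mol at ωB97M-V/def2-TZVP. Each of them can be set against the value from the method that supplied the geometries. With the other small basis set, in electronic energy in the gas phase, the change from B3LYP-D3(BJ)/def2-SVP to B3LYP-D3(BJ)/6-31G(d)//B3LYP-D3(BJ)/def2-SVP moves the barrier, counted from the separated molecules, by 0.8 kcal/mol, which counts as about the same. For the next functional, in electronic energy in the gas phase, the change from B3LYP-D3(BJ)/def2-SVP to M06-2X/def2-TZVP//B3LYP-D3(BJ)/def2-SVP raises the barrier, counted from the separated molecules, by 4.6 kcal/mol. Likewise, in electronic energy in the gas phase, the change from B3LYP-D3(BJ)/def2-SVP to ωB97X-D/6-311+G(d,p)//B3LYP-D3(BJ)/def2-SVP raises the barrier, counted from the separated molecules, by 5.2 kcal/mol. What remains is the medium, described by two continuum models for each of two solvents. For toluene, going from the gas phase to a conductor-like polarizable continuum model of toluene at B3LYP-D3(BJ)/def2-SVP, in electronic energy, moves the barrier, counted from the separated molecules, by 0.0 kcal/mol, which counts as about the same, whereas going from the gas phase to the SMD (solvation model based on density) continuum model of toluene at B3LYP-D3(BJ)/def2-SVP, in electronic energy, moves the barrier, counted from the separated molecules, by 0.8 kcal/mol, which counts as about the same. For acetonitrile, going from the gas phase to a conductor-like polarizable continuum model of acetonitrile at B3LYP-D3(BJ)/def2-SVP, in electronic energy, moves the barrier, counted from the separated molecules, by 0.0 kcal/mol, which counts as about the same, and going from the gas phase to the SMD (solvation model based on density) continuum model of acetonitrile at B3LYP-D3(BJ)/def2-SVP, in electronic energy, moves the barrier, counted from the separated molecules, by 0.4 kcal/mol, which counts as about the same.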